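`C[BH-:8](C)[N+:9](c1cccc(Cl)c1)=[CH2:6]>>C[B:8](C)[N:9](c1cccc(Cl)c1)[CH3:6]`

`C[BH-:8](C)[N+:9](Cc1ccccc1)=[CH2:6]>>C[B:8](C)[N:9](Cc1ccccc1)[CH3:6]`

Each of the two reactions drawn here, read from left to right, is a hydride shift from boron to carbon in the Lewis adduct of a borane and an imine.

Both reactions keep the same reacting core. B8 carries two methyl groups and H8 and is bonded to N9, and N9 is joined to the methylene carbon C6 by a double bond; B8 bears a formal negative charge and N9 a formal positive charge. In both reactions, H8-C6 forms and B8-H8 breaks, and H8 passes from boron to carbon. C6-N9 drops to a single bond. B8-N9 is drawn as a single bond on both sides. The one group that is changed stands on N9, the atom bonded to both C6 and B8. That places it next to the two atoms that exchange H8. In the 3-chlorophenyl member, N9 is bonded directly to a benzene ring that has a chlorine atom at the meta position. In the benzyl member, a methylene carbon stands between N9 and an unsubstituted phenyl ring. Each product is neutral, with no formal charges: C6 is now a methyl group on N9, B8 has three bonds, to its two methyl groups and to N9, and N9 keeps the changed group.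

Gaps of 1.0 kcal/mol or less are left uncalled; each structure is the one optimised at B3LYP-D3(BJ)/def2-SVP, whatever the level of its energy; the zero of both barriers is the reactant at its lowest located minimum; the barriers are told in electronic energy, in the gas phase. At B3LYP-D3(BJ)/def2-SVP, the 3-chlorophenyl member has a barrier of 24.6 kcal/mol and the benzyl member one of 28.5 kcal/mol; the 3-chlorophenyl member's is the lower by 3.9 kcal/mol. At B3LYP-D3(BJ)/def2-TZVP the calculation gives 24.9 kcal/mol for the 3-chlorophenyl member and 29.0 kcal/mol for the benzyl member, a gap of 4.1 kcal/mol with the 3-chlorophenyl member as the lower. The barriers move by +0.3 kcal/mol for the 3-chlorophenyl member and by +0.5 kcal/mol for the benzyl member between B3LYP-D3(BJ)/def2-SVP and B3LYP-D3(BJ)/def2-TZVP: the gap (the benzyl member's barrier less the 3-chlorophenyl member's) goes from +3.9 kcal/mol to +4.1 kcal/mol and so moves by 0.2 kcal/mol. Over 115 counted pairs, made of 80 reactions of this class, the median size of a barrier's move is 0.3 kcal/mol, that of a gap's move 0.3 kcal/mol; 0.6 kcal/mol or less holds for eight of ten gaps; 75 of the pairs have a gap that is called at B3LYP-D3(BJ)/def2-SVP: at B3LYP-D3(BJ)/def2-TZVP the order is kept in 72 of these, turned round in none and too close to call in 3; this pair is among those counted. Should a further pair of this class come up, what the gap is at B3LYP-D3(BJ)/def2-SVP serves as the estimate at B3LYP-D3(BJ)/def2-TZVP, and 0.6 kcal/mol is what eight of ten keep within; a barrier by itself moves by 0.3 kcal/mol in the median, no further than a gap (0.3 kcal/mol); these numbers are on the change of level alone, not on how true either level is. Here the gap moves by 0.2 kcal/mol and so lies within the 0.6 kcal/mol that eight of ten keep; and the order stands: the lower barrier is the 3-chlorophenyl member's at B3LYP-D3(BJ)/def2-SVP and at B3LYP-D3(BJ)/def2-TZVP.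

How often such an estimate holds was counted on some computed cases of the class; for further cases it may hold less often.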